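I start with the ring of five atoms in `CC(=O)[C:6](C)=[N+:3]=[N-:8].CC(=O)OC[C:9]#[C:1]C>>CC(=O)OC[C:9]1=[C:1](C)[N:8]=[N:3][C@@:6]1(C)C(C)=O`: C6, N3, N8, C1 and C9. I walk around it. C6 carries a methyl group and an acetyl group, and it is bonded to N3, the middle nitrogen of the diazo unit. N8 is the terminal nitrogen. C9 and C1 are the two alkyne carbons. C9 bears the acetoxymethyl arm and C1 a methyl group. Two bonds form: C6-C9 and N8-C1. C6-N3 drops to a single bond. C9-C1 is drawn triple on the left and double on the right.

The step drawn here, read from left to right, is a 1,3-dipolar cycloaddition of a diazo compound to an alkyne.

How high does the saddle point stand? How many numbers can that one saddle point carry? Where does the step end?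

I fix my terms now: unless something else is named, an energy here is an electronic energy at ωB97M-V/def2-TZVP on geometries from B3LYP-D3(BJ)/def2-SVP in the gas phase and a barrier is counted from the separated molecules. I take the bare saddle point as my base. The calculation gives a barrier of 15.9 kcal/mol at ωB97M-V/def2-TZVP//B3LYP-D3(BJ)/def2-SVP in the gas phase, in electronic energy, above the separated molecules.

Now I go through the energy kinds, one at a time. Zero-point energy comes next, and with it I have a barrier of 17.1 kcal/mol at ωB97M-V/def2-TZVP//B3LYP-D3(BJ)/def2-SVP in the gas phase, in electronic energy with zero-point energy, above the separated molecules. I move on to thermal terms and write down a barrier of 16.4 kcal/mol at ωB97M-V/def2-TZVP//B3LYP-D3(BJ)/def2-SVP in the gas phase, in enthalpy, above the separated molecules. Free energy is next, and I note a barrier of 32.9 kcal/mol at ωB97M-V/def2-TZVP//B3LYP-D3(BJ)/def2-SVP in the gas phase, in free energy (harmonic, 1 atm), above the separated molecules. At the geometry level, the same move reads like this: going from electronic energy to free energy (harmonic, 1 atm) at B3LYP-D3(BJ)/def2-SVP in the gas phase raises the barrier, counted from the separated molecules, by 17.0 kcal/mol.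

Next I deal with the soft vibrations. The treatment of low modes after Grimme gives each vibration an entropy between that of a harmonic oscillator and that of a free rotor, nearer the rotor the softer the vibration, while zero-point energy and enthalpy stay harmonic. Applying it, I reach a barrier of 32.3 kcal/mol at ωB97M-V/def2-TZVP//B3LYP-D3(BJ)/def2-SVP in the gas phase, in free energy (low modes after Grimme, 1 atm), above the separated molecules.

The standard state remains. I change it and keep the harmonic vibrations, which leaves a barrier of 31.0 kcal/mol at ωB97M-V/def2-TZVP//B3LYP-D3(BJ)/def2-SVP in the gas phase, in free energy (harmonic, 1 M), above the separated molecules. I switch the low modes back on and arrive at a barrier of 30.4 kcal/mol at ωB97M-V/def2-TZVP//B3LYP-D3(BJ)/def2-SVP in the gas phase, in free energy (low modes after Grimme, 1 M), above the separated molecules.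

Now I look at where the step leads.

I note a -40.0 kcal/mol reaction energy at B3LYP-D3(BJ)/def2-SVP in the gas phase, in electronic energy, between the minima at the two ends of the path.

I also note a -45.3 kcal/mol reaction energy at ωB97M-V/def2-TZVP//B3LYP-D3(BJ)/def2-SVP in the gas phase, in electronic energy, between the minima at the two ends of the path.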